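What sits where in `Clc1ccc([C@H:2]2[CH:1]=[CH:5][S:6]2)cc1>>Clc1ccc(/[CH:2]=[CH:1]/[CH:5]=[S:6])cc1`: C2 carries the para-chlorophenyl group and one hydrogen and is a stereocentre as drawn, C1 and C5 carry one hydrogen each, and S6 is the ring sulfur, bonded to C2 and C5. The step drawn here, read from left to right, is a four-electron ring opening of a 2H-thiete. The reactant is a four-membered ring made of C2, C1, C5 and S6, whose one ring double bond joins C1 and C5. The product is an open chain, a thioaldehyde: the aryl group, then C2, C1, C5 and S6 in a row, with the carbon-carbon double bond drawn trans. S6-C2 breaks, and this is the one bond drawn as lost. C1-C2 rises to a double bond. C5-C1 drops to a single bond. S6-C5 rises to a double bond. In the product, S6 is a terminal atom bonded to C5 alone, and C5 is the thiocarbonyl carbon with its hydrogen. The aryl group now stands directly on an alkene carbon, C2. Nothing was optimised in a solvent model: the gas-phase geometries are kept, and the energy in such a model is computed on them as they are; barriers are heights above the reactant at its lowest located minimum; barriers are told in electronic energy, at B3LYP-D3(BJ)/def2-SVP. This step's barrier is 14.4 kcal/mol in the gas phase and 13.6 kcal/mol in a conductor-like polarizable continuum model of toluene, a shift of -0.8 kcal/mol with the change of medium. Among the steps counted for the class, 106 in all, the same change of medium shifts the barrier by -0.6 kcal/mol in the median, and by -1.1 kcal/mol to -0.1 kcal/mol in eight of ten; this step belongs to those counted and lies within that span. When a further step of the class is taken up, take 0.6 kcal/mol off its barrier in the gas phase to estimate the one in the conductor-like model of toluene, the margin being 0.5 kcal/mol (so far does the span reach from its median); such a margin leaves the continuum model's own error aside; at 0.5 kcal/mol the margin is over half of the median's 0.6 kcal/mol: the rule says which way the barrier shifts rather than how far. On the present step 14.4 kcal/mol less 0.6 kcal/mol comes out at 13.8 kcal/mol; the calculation in the conductor-like model of toluene gives 13.6 kcal/mol, so that 0.2 kcal/mol lies between the two, inside the margin; with nothing taken off the gap would be 0.8 kcal/mol. With the geometries unchanged, a better level, ωB97M-V/def2-TZVP, gives this step a gas-phase barrier of 22.2 kcal/mol.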